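A: The forecaster saw the drawn structures, the list of bonds that change, the level and the medium. It saw no energy, no length and no bond order from the calculation.

B: Then start from the drawing. What is there?

A: The reactant is `C/[C:4](O[C:2](=O)[NH2:3])=[CH:6]\N`. C2 is the carbonyl carbon, joined through an oxygen to C4 and directly to the amino nitrogen N3. C4 bears a methyl group and is double-bonded to C6, which carries an amino group of its own. The product is `C[C:4]1([CH:6](N)[NH2:3])O[C:2]1=O`. C2-C4 forms, and with the bridging oxygen it closes a three-membered ring that carries the carbonyl group. N3-C6 forms, C2-N3 breaks, and C4-C6 drops to a single bond. C6 ends up with two amino groups.

B: And the reacting atoms?

A: C2, N3, C6 and C4 make up a ring of four atoms at the transition state.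

B: How did the forecaster get from that to a barrier?

A: The forecaster reasoned that the small cyclic ester should place the product well above the reactant. It thought that giving up the bond between N3 and the carbonyl carbon would be costly. It also argued that carrying N3 across to C6 while C2 swings toward C4 should distort the transition state severely. The methyl and amino groups were expected to help somewhat, and the forecaster judged that they would not offset the cost. It therefore expected a very high barrier.

B: And the geometry?

A: The forecaster inferred that a product lying so high should give a late transition state. It expected both forming bonds to be fairly advanced. It guessed that C2-C4 would be somewhat longer than N3-C6, since it thought a carbon-carbon bond in such a ring would form late.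

B: Now the optimised saddle point. Where does the carbon-carbon bond stand?

A: The structure has C2-C4 at 1.54 Å at the transition state, against C2-C4 at 1.46 Å at the product end of the path. The blind forecast of 2.05 Å for C2-C4 at the transition state was 0.51 Å too long.

B: And the nitrogen on its way to C6?

A: There the saddle point shows N3-C6 at 2.00 Å. On that distance, the forecast of 1.95 Å for N3-C6 was 0.05 Å too short, which counts as a hit.

B: What of the bond that N3 leaves?

A: It stands with C2-N3 at 1.55 Å, starting from C2-N3 at 1.36 Å at the reactant end of the path.

B: Lengths are one measure. How far have the bonds come in bond order?

A: A definition beforehand: by bond order is meant the Wiberg bond order in the IAO basis, by charge the IAO charge, at B3LYP-D3(BJ)/def2-SVP. By that measure C2-C4 has made 82% of its change in bond order at the transition state, while N3-C6 has made 43% of its change in bond order. For the breaking bond, C2-N3 has made 33% of its change in bond order.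

B: Is there a sequence?

A: Along the path C2-C4 changes before N3-C6, and along the path C2-N3 lags behind C2-C4. All the same, the path has a single stage.

B: And the mean?

A: On average the three forming and breaking bonds stand at 53% of their change in bond order at the transition state. As to where the saddle point sits, the blind forecast that the transition state would be late does not hold: this is a central transition state.

B: That leaves the energies. Under which convention?

A: The convention is this: unless something else is named, an energy here is an electronic energy at ωB97M-V/def2-TZVP on geometries from B3LYP-D3(BJ)/def2-SVP in the gas phase, and a barrier is counted from the minimum at the reactant end of the path. The two ends of the path are separated by a 28.1 kcal/mol reaction energy in electronic energy between the minima at the two ends of the path at ωB97M-V/def2-TZVP//B3LYP-D3(BJ)/def2-SVP in the gas phase.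

B: How high is the climb, and do the functionals differ?

A: One functional yields a 68.6 kcal/mol barrier in electronic energy above the minimum at the reactant end of the path at B3LYP-D3(BJ)/def2-SVP in the gas phase. Another yields a 69.2 kcal/mol barrier in electronic energy above the minimum at the reactant end of the path at M06-2X/def2-TZVP//B3LYP-D3(BJ)/def2-SVP in the gas phase. The third comes out with a 67.4 kcal/mol barrier in electronic energy above the minimum at the reactant end of the path at ωB97M-V/def2-TZVP//B3LYP-D3(BJ)/def2-SVP in the gas phase.

B: And against that value?

A: The blind forecast of 62.0 kcal/mol for the barrier in electronic energy above the minimum at the reactant end of the path at ωB97M-V/def2-TZVP//B3LYP-D3(BJ)/def2-SVP in the gas phase was 5.4 kcal/mol too low.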